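`C[C@H:2]1[CH:9]=[C:8](C(F)F)[CH2:7][N:3]=[N:1]1`

A: C2-N1 and C7-N3 have to break. C2-C9 rises to a double bond, C9-C8 drops to a single bond, and C8-C7 rises to a double bond. N3-N1 becomes the triple bond of `N#N`.

B: And the molecule that carries all this?

A: `C[C@H:2]1[CH:9]=[C:8](C(F)F)[CH2:7][N:3]=[N:1]1` is a six-membered ring with a methyl group on C2 and a difluoromethyl group on C8. Both groups stay on their carbons in `C=C(/C=C/C)C(F)F`.

B: What do we call the step?

A: The step drawn here, read from left to right, is a retro-Diels-Alder loss of dinitrogen from a 3,6-dihydropyridazine to a diene.

B: Where do the structures come from?

A: The saddle point and the minima on both sides were optimised at B3LYP-D3(BJ)/def2-SVP. Every other level here is a single point on those geometries.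

B: Then several things are open. How high is the barrier at the geometry's own level? What does each other level give for the barrier and for the reaction energy? And what shift stands against the geometry's own level each time?

A: For the energies: unless something else is named, an energy here is an electronic energy at B3LYP-D3(BJ)/def2-SVP in the gas phase, and a barrier is counted from the reactant at its lowest located minimum. The calculation finds a barrier in electronic energy above the reactant at its lowest located minimum at B3LYP-D3(BJ)/def2-SVP in the gas phase that comes to 9.1 kcal/mol. For the two sides of the step it has a reaction energy of -31.0 kcal/mol in electronic energy between the separate, relaxed molecules of the two sides at B3LYP-D3(BJ)/def2-SVP in the gas phase.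

B: What does the dispersion term do to that barrier?

A: At B3LYP-D3(BJ)/def2-SVP, in electronic energy, the D3(BJ) dispersion term moves the barrier, counted from the reactant at its lowest located minimum, by 0.0 kcal/mol, which counts as about the same.

B: What does B3LYP/def2-SVP give, the same name minus the dispersion term?

A: On those geometries it brings a barrier in electronic energy above the reactant at its lowest located minimum at B3LYP/def2-SVP//B3LYP-D3(BJ)/def2-SVP in the gas phase that comes to 9.1 kcal/mol. The step carries a reaction energy of -35.2 kcal/mol in electronic energy between the separate, relaxed molecules of the two sides at B3LYP/def2-SVP//B3LYP-D3(BJ)/def2-SVP in the gas phase.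

B: Keep that functional and change the basis set: what about B3LYP/6-31G(d)?

A: There the step has a barrier in electronic energy above the reactant at its lowest located minimum at B3LYP/6-31G(d)//B3LYP-D3(BJ)/def2-SVP in the gas phase that comes to 8.3 kcal/mol. Its two sides stand at a reaction energy of -34.5 kcal/mol in electronic energy between the separate, relaxed molecules of the two sides at B3LYP/6-31G(d)//B3LYP-D3(BJ)/def2-SVP in the gas phase. As for the shift, set against B3LYP-D3(BJ)/def2-SVP, B3LYP/6-31G(d)//B3LYP-D3(BJ)/def2-SVP moves the barrier, counted from the reactant at its lowest located minimum, by 0.8 kcal/mol, which counts as about the same, both in electronic energy in the gas phase.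

B: Now another functional, with another basis set as well: M06-2X/6-311+G(d,p)?

A: On those geometries it brings a barrier in electronic energy above the reactant at its lowest located minimum at M06-2X/6-311+G(d,p)//B3LYP-D3(BJ)/def2-SVP in the gas phase that comes to 11.2 kcal/mol. For the two sides it gives a reaction energy of -35.3 kcal/mol in electronic energy between the separate, relaxed molecules of the two sides at M06-2X/6-311+G(d,p)//B3LYP-D3(BJ)/def2-SVP in the gas phase. As for the shift, set against B3LYP-D3(BJ)/def2-SVP, M06-2X/6-311+G(d,p)//B3LYP-D3(BJ)/def2-SVP raises the barrier, counted from the reactant at its lowest located minimum, by 2.1 kcal/mol, both in electronic energy in the gas phase.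

B: And PBE0-D3(BJ)/def2-SVP, back on the basis set of the geometry?

A: The calculation there has a barrier in electronic energy above the reactant at its lowest located minimum at PBE0-D3(BJ)/def2-SVP//B3LYP-D3(BJ)/def2-SVP in the gas phase that comes to 12.9 kcal/mol. The step carries a reaction energy of -23.1 kcal/mol in electronic energy between the separate, relaxed molecules of the two sides at PBE0-D3(BJ)/def2-SVP//B3LYP-D3(BJ)/def2-SVP in the gas phase. In terms of the shift, set against B3LYP-D3(BJ)/def2-SVP, PBE0-D3(BJ)/def2-SVP//B3LYP-D3(BJ)/def2-SVP raises the barrier, counted from the reactant at its lowest located minimum, by 3.8 kcal/mol, both in electronic energy in the gas phase.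

B: What about ωB97X-D/6-311+G(d,p)?

A: On the same geometries it brings a barrier in electronic energy above the reactant at its lowest located minimum at ωB97X-D/6-311+G(d,p)//B3LYP-D3(BJ)/def2-SVP in the gas phase that comes to 13.0 kcal/mol. The two sides stand at a reaction energy of -32.3 kcal/mol in electronic energy between the separate, relaxed molecules of the two sides at ωB97X-D/6-311+G(d,p)//B3LYP-D3(BJ)/def2-SVP in the gas phase. As for the shift, set against B3LYP-D3(BJ)/def2-SVP, ωB97X-D/6-311+G(d,p)//B3LYP-D3(BJ)/def2-SVP raises the barrier, counted from the reactant at its lowest located minimum, by 3.9 kcal/mol, both in electronic energy in the gas phase.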